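`[Cl:3][c:7]1cc2n(cc1)cc(C(=O)N[C@H]1CN3CCC1CC3)c2.[n-:9]1nccc1`

C7 carries Cl3 and belongs to the six-membered ring of a fused bicycle, and both ring neighbours of C7 bear hydrogen. A nitrogen sits at the ring fusion, and the carboxamide stands on the five-membered ring, with its amide nitrogen joined to a bridged bicyclic amine. The attacking atom N9 is the formally anionic nitrogen of a five-membered ring that holds a second nitrogen next to it. The reaction as drawn is `[Cl:3][c:7]1cc2n(cc1)cc(C(=O)N[C@H]1CN3CCC1CC3)c2.[n-:9]1nccc1>>c1[c:7](cc2cc(C(=O)N[C@@H]3C4CCN(C3)CC4)cn2c1)-[n:9]1nccc1.[Cl-:3]`. The change drawn is an attack by an anionic nucleophile on a halogen-bearing aromatic carbon. Between the two sides, C7-N9 forms and C7-Cl3 breaks. In the product N9 is bonded to C7, and chloride stands apart as an anion.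

From these structures the forecaster reasoned that the ring-fusion nitrogen made the bicycle rich in electrons. It judged that this nitrogen could not accept charge well and that the carboxamide lay too far away to help much. The forecaster thought pyrazolide a fairly weak nucleophile because its charge was spread over two nitrogens and the ring. With no good sink for the charge, one would expect a single displacement through a tight, somewhat late transition state. The barrier should be raised by the weak nucleophile and only partly offset by the departing chloride. C7-Cl3 should be substantially stretched there, and C7-N9 should be largely formed.

Now the geometry. The reactant has C7-Cl3 at 1.75 Å in the path's first minimum. The saddle point shows 1.94 Å for C7-N9 and 1.79 Å for C7-Cl3 at the saddle. The forecast of 1.82 Å for C7-N9 lay 0.12 Å too short. On the carbon-chlorine side, the forecast of 2.20 Å for C7-Cl3 ended up 0.41 Å too long. The product has C7-N9 measuring 1.42 Å at the product end of the path. GFN2-xTB supplied the Wiberg bond orders and the charges. How far has each bond changed at the saddle point? The calculation finds C7-N9 with a bond order of 0.38 at the saddle and C7-Cl3 with a bond order of 0.91. Which partner gives electrons? The pyrazolide has given up charge at the saddle point, and the substrate has taken up charge at the saddle point.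

The remaining questions concern energy. A neural network potential named OrbMol v2 supplied the energies and structures. The zero is the complex of the two partners, with gas-phase electronic energy, save where noted. The computation finds a barrier of 20.2 kcal/mol. The blind guess of 33.0 kcal/mol for the barrier came out 12.8 kcal/mol too high. For the step as a whole, the computed figure is a reaction energy of -36.6 kcal/mol, from one end of the path to the other, the products lying together as one complex. A single starting conformer stands behind the barrier. The potential imitates ωB97M-V with def2-TZVPD. To agree with DFT on similar steps, the energy of the saddle point was lowered by three tenths of a kcal/mol.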